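`CCS(=O)(=O)[N:3]=[S@@:8](C)[CH2:4][CH:6]=[CH2:9]`

A: Start at the sulfur, S8. As drawn it carries a methyl group, the methylene carbon C4 of an allyl chain, and a double bond to N3, and N3 bears an ethanesulfonyl group.

B: And the rest of the chain?

A: C4 is joined to C6, and C6 is double-bonded to the terminal methylene carbon C9. The whole change as drawn is `CCS(=O)(=O)[N:3]=[S@@:8](C)[CH2:4][CH:6]=[CH2:9]>>CCS(=O)(=O)[N:3]([CH2:9][CH:6]=[CH2:4])[S:8]C`.

B: Then which bonds are involved?

A: C9-N3 forms and C4-S8 breaks. Along the carbon chain, C6-C4 rises to a double bond and C9-C6 drops to a single bond; at the sulfur, N3-S8 also drops to a single bond. On the right, N3 carries the ethanesulfonyl group, the sulfur S8 with its methyl group, and the allyl chain through C9. The step drawn here, read from left to right, is a [2,3] rearrangement of an allyl sulfilimine to an N-allyl sulfenamide.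

B: Where do the structures for the energies come from?

A: The saddle point and the minima on both sides were optimised at B3LYP-D3(BJ)/def2-SVP in gas phase. Every other level here is a single point on those structures.

B: So three things are open. How high is this saddle point above the reactant? How much does that number depend on the level? And what is the reaction energy at each one?

A: First the convention. What follows is electronic energy at B3LYP-D3(BJ)/def2-SVP in the gas phase, with each barrier counted from the reactant at its lowest located minimum, wherever nothing else is named.

B: Take the shifts before the barriers, then.

A: I will go one basis set after another, beginning with the dispersion term. At B3LYP-D3(BJ)/def2-SVP, in electronic energy, the D3(BJ) dispersion term lowers the barrier, counted from the reactant at its lowest located minimum, by 1.5 kcal/mol.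

B: And the other level that shares the basis set of the optimisation?

A: Set against B3LYP-D3(BJ)/def2-SVP, ωB97X-D/def2-SVP//B3LYP-D3(BJ)/def2-SVP raises the barrier, counted from the reactant at its lowest located minimum, by 6.5 kcal/mol; both barriers are in electronic energy in the gas phase.

B: Now the levels with other basis sets.

A: Set against B3LYP-D3(BJ)/def2-SVP, M06-2X/6-311+G(d,p)//B3LYP-D3(BJ)/def2-SVP raises the barrier, counted from the reactant at its lowest located minimum, by 6.1 kcal/mol; both barriers are in electronic energy in the gas phase. The remaining level comes next: set against B3LYP-D3(BJ)/def2-SVP, ωB97M-V/def2-TZVP//B3LYP-D3(BJ)/def2-SVP raises the barrier, counted from the reactant at its lowest located minimum, by 10.4 kcal/mol; both barriers are in electronic energy in the gas phase.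

B: Now the barriers themselves, in that same order.

A: For the optimised saddle point, the calculation gives a barrier of 15.5 kcal/mol in electronic energy above the reactant at its lowest located minimum at B3LYP-D3(BJ)/def2-SVP in the gas phase. Next comes a barrier of 17.0 kcal/mol in electronic energy above the reactant at its lowest located minimum at B3LYP/def2-SVP//B3LYP-D3(BJ)/def2-SVP in the gas phase. The third entry is a barrier of 22.0 kcal/mol in electronic energy above the reactant at its lowest located minimum at ωB97X-D/def2-SVP//B3LYP-D3(BJ)/def2-SVP in the gas phase.

B: And the two levels with other basis sets?

A: One brings a barrier of 21.6 kcal/mol in electronic energy above the reactant at its lowest located minimum at M06-2X/6-311+G(d,p)//B3LYP-D3(BJ)/def2-SVP in the gas phase. The other brings a barrier of 25.9 kcal/mol in electronic energy above the reactant at its lowest located minimum at ωB97M-V/def2-TZVP//B3LYP-D3(BJ)/def2-SVP in the gas phase.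

B: What about the two ends of the path, from `C=CC[S@](C)=NS(=O)(=O)CC` to `C=CCN(SC)S(=O)(=O)CC`?

A: In the same order, the computed values open with a -23.1 kcal/mol reaction energy in electronic energy between the reactant and the product, each at its lowest located minimum at B3LYP-D3(BJ)/def2-SVP in the gas phase. Next comes a -24.0 kcal/mol reaction energy in electronic energy between the reactant and the product, each at its lowest located minimum at B3LYP/def2-SVP//B3LYP-D3(BJ)/def2-SVP in the gas phase. The following pair is a -26.0 kcal/mol reaction energy in electronic energy between the reactant and the product, each at its lowest located minimum at ωB97X-D/def2-SVP//B3LYP-D3(BJ)/def2-SVP in the gas phase and a -23.1 kcal/mol reaction energy in electronic energy between the reactant and the product, each at its lowest located minimum at M06-2X/6-311+G(d,p)//B3LYP-D3(BJ)/def2-SVP in the gas phase. The remaining level brings a -16.4 kcal/mol reaction energy in electronic energy between the reactant and the product, each at its lowest located minimum at ωB97M-V/def2-TZVP//B3LYP-D3(BJ)/def2-SVP in the gas phase.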